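Start with the drawing. The fluoro member is `C1CC12[CH:5]=[CH:9][CH:6]=[CH:2]2.FC[CH:1]=[O:4]>>FC[C@@H:1]1[C@@H:5]2C3(CC3)[C@@H:2]([CH:6]=[CH:9]2)[O:4]1`: the diene `[CH:9]1=[CH:5]C2([CH:2]=[CH:6]1)CC2`, a five-membered ring with a cyclopropane joined spiro at the ring carbon between C5 and C2, meets the aldehyde `[O:4]=[CH:1]CF`. The 3-furyl member keeps that diene and has `[O:4]=[CH:1]Cc1ccoc1` as its aldehyde. C1 and O4 are the carbonyl carbon and oxygen, and two bonds form, C5-C1 and C2-O4. C1-O4 drops to a single bond, as do C5-C9 and C6-C2, while C9-C6 rises to a double bond. The one change sits on the methylene attached to C1: a fluorine in one member, a 3-furyl ring in the other. That places it one carbon away from an atom that gains a bond, and neither C1 nor O4 carries it directly.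

The forecaster reasoned that the barrier would depend on how readily the carbonyl accepts electron density from the diene. The forecaster thought that fluorine would pull density away from C1 through the methylene. It reasoned that this would make the carbonyl carbon more electrophilic and ease formation of the C5-C1 bond. The forecaster expected the furan ring to be slightly donating through the methylene and to leave the carbonyl unactivated. It also expected the furan ring to add some distortion at the transition state. The forecaster concluded that the fluoro member would have the lower barrier and guessed a size for the gap.

The setting, unless another is named: electronic energy, ωB97M-V/def2-TZVP//B3LYP-D3(BJ)/def2-SVP, the gas phase, with a barrier measured from the separated molecules. On the ranking of the two members, the blind forecast that the fluoro member would have the lower barrier holds: the barrier in electronic energy above the separated molecules at ωB97M-V/def2-TZVP//B3LYP-D3(BJ)/def2-SVP in the gas phase for the fluoro member, 21.0 kcal/mol, is lower than that for the 3-furyl member, 23.8 kcal/mol. The blind forecast of 2.0 kcal/mol for the gap by which the fluoro member would lie below the other, both barriers taken in electronic energy above the separated molecules at ωB97M-V/def2-TZVP//B3LYP-D3(BJ)/def2-SVP in the gas phase, came out 0.8 kcal/mol too small, which counts as a hit. In the calculation, the barrier in electronic energy above the separated molecules at ωB97M-V/def2-TZVP//B3LYP-D3(BJ)/def2-SVP in the gas phase of the 3-furyl member lies 2.8 kcal/mol above that of the fluoro member.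

Now the transition states themselves. In each member the reacting atoms form a ring of six atoms, and the shape is exo. By bond order is meant the Wiberg bond order in the IAO basis, at B3LYP-D3(BJ)/def2-SVP. The group was changed beside C1. The bond to ask about next is C5-C1, and then its partner C2-O4. Setting the two members next to each other, the two members are about the same in the C5-C1 distance, the C2-O4 distance, the share of its change in bond order that C5-C1 has made and the share of its change in bond order that C2-O4 has made, all at the transition state. Within each member the two new bonds can also be set against each other. At the transition state of the fluoro member, C5-C1 is further along than C2-O4, and at the transition state of the 3-furyl member, C2-O4 is less advanced than C5-C1. As for the position along the path, the transition state is central in both members.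

That leaves the products, where the step ends. The reaction energy in electronic energy between the separate, relaxed molecules of the two sides at ωB97M-V/def2-TZVP//B3LYP-D3(BJ)/def2-SVP in the gas phase for the 3-furyl member, -8.4 kcal/mol, is higher than that for the fluoro member, -10.6 kcal/mol. One more reading of the two barriers remains: the barrier in electronic energy above the separated molecules at B3LYP-D3(BJ)/def2-SVP in the gas phase for the 3-furyl member, 20.2 kcal/mol, is higher than that for the fluoro member, 16.3 kcal/mol.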